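`CC[C@@:8]12O[C@@H:1]([CH:4]=[CH:6]1)[C:7](C(F)(F)F)=[C:3]2C(F)(F)F`

Start with what you can read off the drawing. C8 carries an ethyl group and C1 a hydrogen atom, while C3 and C7 each carry a trifluoromethyl group. The oxygen is bonded to C8 and to C1. The step as drawn is `CC[C@@:8]12O[C@@H:1]([CH:4]=[CH:6]1)[C:7](C(F)(F)F)=[C:3]2C(F)(F)F>>CC[c:8]1o[cH:1][cH:4][cH:6]1.FC(F)(F)[C:7]#[C:3]C(F)(F)F`. As drawn, from left to right, this step is a retro-Diels-Alder loss of an alkyne from a 7-oxanorbornadiene to a furan.

What is the molecule on the left? It is a bicycle: a six-membered carbon ring, spanned by one oxygen atom, with two carbon-carbon double bonds. One of these double bonds joins C4 and C6. The other joins C3 and C7, the two carbons with the trifluoromethyl groups. C8 has no hydrogen: its four partners are the ethyl carbon, the oxygen, C6 and C3. C1 has the oxygen, C4 and C7 as its partners besides its hydrogen.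

And on the right? You get two separate molecules. One is a furan, a five-membered ring that holds the oxygen, with the ethyl group on C8. The other is an alkyne whose triply bonded carbons are C7 and C3, each still with its trifluoromethyl group.

Which bonds are gone? C8-C3 breaks and C1-C7 breaks, and these are the two links between the alkyne's carbons and the furan's ring. Which bonds are new? Between atoms unbonded on the left, you find none. What you do find are changes of bond order. C7-C3 is double on the left and triple on the right. Write the furan with alternating bonds, and C8-C6 rises to a double bond, C4-C1 rises to a double bond, and C6-C4 drops to a single bond.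

Both levels are run on one set of geometries, from B3LYP-D3(BJ)/def2-SVP; the comparison is of electronic energies in the gas phase; by reaction energy is meant the difference between the separate, relaxed molecules of the two sides. From M06-2X/def2-TZVP to ωB97M-V/def2-TZVP this step's reaction energy goes from 22.0 kcal/mol to 27.0 kcal/mol; the shift is +5.0 kcal/mol. For this class (242 counted steps), the median shift is +4.5 kcal/mol and eight of ten fall between +3.7 kcal/mol and +5.5 kcal/mol; this step is among those counted and lies inside that span. Given a further step of the class, add 4.5 kcal/mol to the value at M06-2X/def2-TZVP, and the result estimates its reaction energy at ωB97M-V/def2-TZVP, give or take 1.0 kcal/mol (how far the span above reaches from its median); such a margin covers the move from one level to the other and says nothing of the error left at the second. Applied to this step, the rule turns 22.0 kcal/mol into 26.5 kcal/mol (plus 4.5 kcal/mol); the calculation at ωB97M-V/def2-TZVP has 27.0 kcal/mol; the difference, 0.5 kcal/mol, is inside the margin.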